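Let us start from what is drawn. The hydrogen member is `C[O:7][CH:1](N)[CH:5](C)[OH:3]`, the amino member `C[O:7][C:1](N)(N)[CH:5](C)[OH:3]`. In both, C1 and C5 are neighbours. C1 carries the methoxy oxygen O7 and an amino group; C5 carries a methyl group and the hydroxyl oxygen O3. The two oxygens trade places: C1-O7 breaks and C5-O7 forms, C5-O3 breaks and C1-O3 forms, and the four reacting atoms form a ring of four at the transition state. The one change sits directly on C1, an atom that gives up one bond and takes on another: a hydrogen there in one member, a second amino group in the other.

What would one expect from that alone? The forecaster pictured a transition state with much charge separation, in which the carbons would look cation-like and the bridging oxygens would carry extra negative charge. It reasoned that two amino nitrogens on C1 could spread positive charge over both of them. The forecaster argued that C1 would be short of electrons just where this donation counts. It thought that the reactant would already profit somewhat from the nitrogen lone pairs, and that this would cancel part of the gain. On balance the forecaster expected the amino member to have the lower barrier, by a moderate margin.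

Before any energy goes on the board, our convention: unless something else is named, an energy here is an electronic energy at ωB97M-V/def2-TZVP on geometries from B3LYP-D3(BJ)/def2-SVP in the gas phase, and a barrier is counted from the minimum at the reactant end of the path. On the order of the two, the blind forecast that the amino member would have the lower barrier holds: the barrier in electronic energy above the minimum at the reactant end of the path at ωB97M-V/def2-TZVP//B3LYP-D3(BJ)/def2-SVP in the gas phase for the amino member, 72.4 kcal/mol, is lower than that for the hydrogen member, 80.9 kcal/mol. In the computed pair, the barrier in electronic energy above the minimum at the reactant end of the path at ωB97M-V/def2-TZVP//B3LYP-D3(BJ)/def2-SVP in the gas phase of the amino member lies 8.5 kcal/mol below that of the hydrogen member. As to the size of that gap, the blind forecast of 7.0 kcal/mol for the gap by which the amino member would lie below the other, both barriers taken in electronic energy above the minimum at the reactant end of the path at ωB97M-V/def2-TZVP//B3LYP-D3(BJ)/def2-SVP in the gas phase, came out 1.5 kcal/mol too small, which counts as a hit.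

Now we look at each transition state in turn, and we need one definition: by bond order is meant the Wiberg bond order in the IAO basis, by charge the IAO charge, at B3LYP-D3(BJ)/def2-SVP. The changed group stands on C1. The bond we ask about at once is C1-O7. For the hydrogen member, at the transition state of the hydrogen member, C1-O7 is further along than C1-O3, and at the transition state of the hydrogen member, C5-O3 is less advanced than C1-O7. Turning to the amino member, C1-O7 is further along than C1-O3 at the transition state of the amino member, and C1-O7 is further along than C5-O3 at the transition state of the amino member. For the place of the saddle point on the path, the transition state is central in both members. Several other descriptors we can take at one stroke: the two members are about the same in the mean share of their change in bond order that the four forming and breaking bonds have made, the charge on C5 and the synchronicity, all at the transition state.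

What differs is found on the charges. At the substituted carbon, the charge on C1 at the transition state of the amino member, 0.40 e, is more positive than that at the transition state of the hydrogen member, 0.19 e. At the hydroxyl oxygen, the charge on O3 at the transition state of the hydrogen member, -0.68 e, is more positive than that at the transition state of the amino member, -0.73 e. For the ends of the path, the reaction energy in electronic energy between the minima at the two ends of the path at ωB97M-V/def2-TZVP//B3LYP-D3(BJ)/def2-SVP in the gas phase for the hydrogen member, 2.7 kcal/mol, is higher than that for the amino member, -0.2 kcal/mol.

Which charge goes along with the barrier here?

In this pair the lower barrier in electronic energy above the minimum at the reactant end of the path at ωB97M-V/def2-TZVP//B3LYP-D3(BJ)/def2-SVP in the gas phase goes with the more negative charge on O3 at the transition state.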